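A forecaster saw the two structures and the list of bonds that change. It saw no energy and no distance. The drawing is all there was to go on: `C[C:2](=[CH2:7])[CH:4]1C[CH:3]1[CH:9](C)C>>C[C:2]([CH3:7])=[CH:4]C[CH:3]=[C:9](C)C`.

Read from the left, the starting material is a three-membered ring of C3, C4 and one methylene carbon. C4 carries C2, which bears a methyl group and a double bond to the methylene end C7. C3 carries C9, which bears two methyl groups and the single hydrogen H9. In the product the ring is gone: one methylene carbon links two double bonds, C2-C4 and C9-C3, and each has two methyl groups at its outer end.

What must happen can be read off as well. H9 leaves C9 and lands on C7, so C9-H9 breaks and C7-H9 forms. The ring bond C3-C4 breaks. C7-C2 drops to a single bond, C2-C4 rises to a double bond and C9-C3 rises to a double bond. At the transition state the reacting atoms H9, C7, C2, C4, C3 and C9 form a ring of six atoms.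

The forecaster reasoned that opening the ring should give a large driving force. The forecaster concluded that such a strongly downhill step should reach its transition state early. The forecaster judged the tertiary C9-H9 bond to be comparatively weak. It expected the methyl groups on C9 to stabilise the new double bond there. It expected both effects to lower the barrier. At such an early transition state the ring bond C3-C4 should be stretched but not yet far along. The forecaster expected the forming C7-H9 bond to be still long.

Now to the computed path. Energies are given in electronic energy at ωB97M-V/def2-TZVP//B3LYP-D3(BJ)/def2-SVP in the gas phase, unless something else is named, and a barrier is counted from the minimum at the reactant end of the path. How high is the step? The calculation puts it at a 41.2 kcal/mol barrier in electronic energy above the minimum at the reactant end of the path at ωB97M-V/def2-TZVP//B3LYP-D3(BJ)/def2-SVP in the gas phase. The blind forecast of 29.0 kcal/mol for the barrier in electronic energy above the minimum at the reactant end of the path at ωB97M-V/def2-TZVP//B3LYP-D3(BJ)/def2-SVP in the gas phase was 12.2 kcal/mol too low. Reactant and product are joined by a reaction energy in electronic energy between the minima at the two ends of the path at ωB97M-V/def2-TZVP//B3LYP-D3(BJ)/def2-SVP in the gas phase that comes to -5.5 kcal/mol.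

Next come the bonds themselves, beginning with the ring. The starting material has C3-C4 measuring 1.53 Å at the reactant end of the path. The optimised saddle point has C3-C4 measuring 2.06 Å at the transition state. The forecast of 2.05 Å for C3-C4 was 0.01 Å too short, which counts as a hit.

Now the hydrogen on its way across. On the side it leaves, the calculation has C9-H9 measuring 1.10 Å at the reactant end of the path and C9-H9 measuring 1.31 Å at the transition state. On the side it reaches, the structure has C7-H9 measuring 1.50 Å. The forecast of 1.45 Å for C7-H9 was 0.05 Å too short, which counts as a hit. The finished bond comes to C7-H9 measuring 1.10 Å at the product end of the path.

For the state of each bond and atom on the way, by bond order is meant the Wiberg bond order in the IAO basis, by charge the IAO charge, at B3LYP-D3(BJ)/def2-SVP. The moving hydrogen carries a charge of 0.12 e on H9 at the reactant end of the path and a charge of 0.14 e on H9 at the transition state. Its new partner carries a charge of -0.32 e on C7 at the reactant end of the path and a charge of -0.37 e on C7 at the transition state.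

The three bonds that form or break stand at C7-H9 with a bond order of 0.38, C9-H9 with a bond order of 0.52 and C3-C4 with a bond order of 0.40. The other three bonds of the ring of six atoms stand at C9-C3 with a bond order of 1.31, C2-C4 with a bond order of 1.46 and C7-C2 with a bond order of 1.37. C7-H9 has made 40% of its change in bond order, and C9-H9 has made 44% of its change in bond order. C3-C4 has made 57% of its change in bond order. On average the three forming and breaking bonds stand at 47% of their change in bond order. The step shows a synchronicity of 0.89 at the transition state. The path has a single stage. As for the look of the transition state, the blind forecast that the transition state would be early does not hold: this is a central transition state.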